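Start at the reactant end of the path, before any bond has started to change. Two partners lie there, `[O-][O+]=C(CC(F)(F)F)CC(F)(F)F` and `CO`, and with its reacting atoms labelled the step is drawn as `FC(F)(F)C[C:6](CC(F)(F)F)=[O+:3][O-:1].C[OH:8]>>C[O:8][C:6](CC(F)(F)F)(CC(F)(F)F)[O:3][OH:1]`. The step drawn here, read from left to right, is a gas-phase addition of the O-H bond of a single water or alcohol molecule across a carbonyl oxide.

Take the left-hand partner as you would any structure on a scheme, atom by atom. Its central carbon, C6, has a double bond to O3, and O3 in turn carries O1 at the end of the chain. As drawn, O3 has the formal positive charge and O1 the formal negative charge. C6 carries no hydrogen. Its two remaining substituents are identical: each is a methylene carbon bearing a trifluoromethyl group. So the neighbours of C6 on the carbon side are two methylene groups, and the six fluorine atoms sit on the two carbons beyond them, three on each.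

The other partner is methanol. Its O8 carries a methyl group and H8, and nothing on this molecule has a formal charge.

Now count what has to happen between the two ends of the drawing. C6-O8 forms, and this new bond joins the methanol oxygen to the central carbon. O8-H8 breaks. O1-H8 forms, which puts that hydrogen on the terminal oxygen of the other partner. C6-O3 drops to a single bond. So two bonds form and one breaks, and H8 ends up on a different oxygen from the one it started on.

The product, `C[O:8][C:6](CC(F)(F)F)(CC(F)(F)F)[O:3][OH:1]`, is a single molecule with no formal charges. C6 now has four single bonds: one to O8, which keeps its methyl group; one to O3, which is still attached to O1, and O1 now ends in H8, giving a hydroperoxy group; and one to each of the two methylene carbons. Those two arms come through the drawing untouched, each still ending in its trifluoromethyl group. No carbon-carbon or carbon-fluorine bond is made or broken anywhere in the step.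

Energies are electronic, at B3LYP-D3(BJ)/def2-SVP in the gas phase, counted from the complex of the two partners; how far a bond has come means the share made of its change in Wiberg bond order between the path's two ends. The step has a barrier of 8.3 kcal/mol and a reaction energy of -31.3 kcal/mol. The saddle point has C6-O8 at 2.02 Å (bond order 0.34), O1-H8 at 1.44 Å (bond order 0.29) and O8-H8 at 1.08 Å (bond order 0.59). The 79 steps of its class, computed alike, have a median of 27% for how far the three forming and breaking bonds have come at the saddle point, and eight of ten lie between 20% and 32%; here it is 28% on the mean: this step lies inside that span. Up to a reaction energy of -31.0 kcal/mol, their median, these steps make up the more downhill half, with saddle points at a median of 23%; the other half at 29%: in this class the bonds have come less far at the saddle points of the more downhill steps; this step is of the more downhill half. Beside two other classes computed alike, from the most downhill on, each with its median reaction energy and the median of how far the bonds have come at its saddle points: a hydroboration of an alkyne by a free monomeric borane, boron and hydrogen adding to one side over four centres, 92 steps: -48.9 kcal/mol, 28%; this step's class, 79 steps: -31.0 kcal/mol, 27%; a five-centre loss of nitrous acid from a nitroalkane, 46 steps: +17.8 kcal/mol, 61%. Within 7 points of the median of this step's class: there lie eight of ten or more of its steps, and so much a next step of the class has to allow for; less far the more downhill that next step is.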